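The forecaster thought at once of a ring of six reacting atoms, with a hydrogen handed over inside it. I want to check that reading against the drawing before I go on.

The reactants are `[H]/[N:7]=[CH:5]\CO` and `N[CH2:2][CH2:6][OH:3]`. The products are `[O:3]=[CH2:6]` and `N[CH2:2][CH:5](CO)[NH2:7]`. I go bond by bond. O3-H3 breaks. N7-H3 forms. C2-C6 breaks. C2-C5 forms. C6-O3 rises to a double bond. C5-N7 drops to a single bond. The atoms H3, O3, C6, C2, C5 and N7 close a ring of six. Good. That much I can read off the structures.

Now the forecast. The forecaster reasoned that a whole carbon-carbon single bond would have to be given up at the saddle point. It reasoned that the new carbon-carbon bond would be only partly made there. The new carbonyl bond was expected to repay its share only tardily. The forecaster argued that the amino group on C2 should help somewhat, since it could share charge building up on that carbon. The forecaster judged the imine nitrogen to be a decent acceptor for the hydrogen. The hydroxymethyl group on C5 was expected to lend mild help. Even so, the forecaster expected a costly step. For the geometry, the forecaster expected the breaking carbon-carbon bond to be stretched, and it expected the forming one to be somewhat longer still. The forecaster concluded that making and breaking would stand in comparable measure, so the saddle point should be central.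

Next, the geometry at the saddle point. The calculation gives 2.53 Å for C2-C5 and 1.07 Å for N7-H3 and 2.13 Å for C2-C6 and 1.54 Å for O3-H3 at the transition state.

How far has each bond come? A word on the measure: bond orders are Wiberg bond orders in the IAO basis and charges are IAO charges, at B3LYP-D3(BJ)/def2-SVP on the data set's geometries. On the two carbon-carbon bonds: C2-C6 has made 52% of its change in bond order at the transition state, and C2-C5 has made 27% of its change in bond order. On the two bonds to hydrogen: O3-H3 has made 79% of its change in bond order, and N7-H3 has made 76% of its change in bond order. Comparing hydrogen with carbon: N7-H3 is further along than C2-C6 at the transition state. Over all four, on average the four forming and breaking bonds stand at 58% of their change in bond order at the transition state.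

What sits on the carbon between the two partial bonds? The calculation gives C2 with a charge of -0.27 e.

Now I need energies, and a convention for them: what follows is electronic energy at B3LYP-D3/TZVP in the gas phase wherever nothing else is named, with each barrier counted from the separate reactants, each as the data set optimised it on its own. The energies are the RGD1 data set's own, at B3LYP-D3/TZVP; the set assigned the saddle point to this reaction with a trained classifier and reports no path followed from it at a DFT level; bond orders and charges are ours, at B3LYP-D3(BJ)/def2-SVP on the data set's geometries. The calculation gives a barrier of 55.0 kcal/mol in electronic energy at B3LYP-D3/TZVP in the gas phase (above the separate reactants, each as the data set optimised it on its own). For the two sides it gives a reaction energy of -2.2 kcal/mol in electronic energy at B3LYP-D3/TZVP in the gas phase (between the molecules of the two sides, each as the data set optimised it on its own). For the way back it gives a reverse barrier of 57.2 kcal/mol in electronic energy at B3LYP-D3/TZVP in the gas phase (above the separate products, each as the data set optimised it on its own).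

I take the guesses one at a time. On the height: the blind forecast of 44.0 kcal/mol for the barrier in electronic energy at B3LYP-D3/TZVP in the gas phase (above the separate reactants, each as the data set optimised it on its own) came out 11.0 kcal/mol too low. On the forming carbon-carbon bond: the blind forecast of 2.20 Å for C2-C5 at the transition state came out 0.33 Å too short. On the breaking one: the forecast of 2.05 Å for C2-C6 came out 0.08 Å too short, which counts as a hit. On the look of the saddle point: the blind forecast that the transition state would be central holds: this is a central transition state. A second calculation, at the more reliable ωB97M-V/def2-TZVP//B3LYP-D3(BJ)/def2-SVP and with each molecule at its lowest located minimum, gives this step a forward barrier of 66.9 kcal/mol.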